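The forecaster had only the drawn structures, the bonds that change, the level and the medium. It had no energy, no distance and no bond order from the calculation. The reactant is `Cc1ccn(C)n1`, a five-membered ring with two nitrogen atoms and two methyl groups. The products are `C=[N+]1C=C=C(C)[N-]1` and `[H][H]`.

Which bonds must change? The labelled reaction is `Cc1n[n:7]([CH3:5])c[cH:4]1>>CC1=[C:4]=C[N+:7](=[CH2:5])[N-]1.[H][H]`. C5-H5 breaks at the methyl group on N7. C4-H4 breaks at the ring carbon. H5-H4 forms, and the two hydrogen atoms leave as one molecule. The reacting atoms form a ring of six atoms at the transition state. As drawn, the ring product bears a positive formal charge on N7 and a negative formal charge on the other nitrogen.

What did the forecaster make of this? The forecaster reasoned that the product would lie very high in energy. It reasoned that a cumulated carbon inside a small ring and separated charges should both be costly. The forecaster thought that neither methyl group would help the transition state. It expected the hydrogen on C4 to be tightly held. The forecaster concluded that the barrier would be set largely by the energy of the product. It therefore expected a late transition state, and it expected a long C4-H4 distance there. The new bond between the two hydrogen atoms should, in the forecaster's view, be short at that point.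

What does the geometry of the saddle point look like? The calculation gives H5-H4 at 0.99 Å and C5-H5 at 1.49 Å and C4-H4 at 1.90 Å at the transition state. For reference, the starting structure has a C4-H4 distance of 1.09 Å at the reactant end of the path, and the separated product has an H5-H4 distance of 0.76 Å at the product end of the path.

How far have the bonds changed? Here charges are IAO charges and bond orders are Wiberg bond orders in the IAO basis, at B3LYP-D3(BJ)/def2-SVP. By that measure C4-H4 stands at 80% of its change in bond order at the transition state, while H5-H4 stands at 48% of its change in bond order. For the methyl hydrogen, C5-H5 stands at 52% of its change in bond order. Over the whole set, on average the three forming and breaking bonds stand at 60% of their change in bond order.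

How high is the climb? For the energies, the level is ωB97M-V/def2-TZVP//B3LYP-D3(BJ)/def2-SVP in the gas phase and the energies are given in electronic energy, unless something else is named; a barrier is counted from the minimum at the reactant end of the path. The calculation gives a barrier of 145.0 kcal/mol in electronic energy above the minimum at the reactant end of the path at ωB97M-V/def2-TZVP//B3LYP-D3(BJ)/def2-SVP in the gas phase. For the step as a whole it gives a reaction energy of 113.3 kcal/mol in electronic energy between the minima at the two ends of the path at ωB97M-V/def2-TZVP//B3LYP-D3(BJ)/def2-SVP in the gas phase.

Now the guesses, one at a time. On the height of the climb, the blind forecast of 98.0 kcal/mol for the barrier in electronic energy above the minimum at the reactant end of the path at ωB97M-V/def2-TZVP//B3LYP-D3(BJ)/def2-SVP in the gas phase came out 47.0 kcal/mol too low.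

On the place of the saddle point along the path, the blind forecast that the transition state would be late does not hold: the saddle point is central.

On the new bond, the blind forecast of 0.98 Å for H5-H4 at the transition state came out 0.01 Å too short, which counts as a hit.

On the ring carbon and its hydrogen, the forecast of 1.52 Å for C4-H4 came out 0.38 Å too short.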